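`C[C@@H:6]1[C:7](=O)[CH:9]=[C:2]1C1CC1`

A: A methyl group and a hydrogen sit on C6, a carbonyl oxygen on C7, a hydrogen on C9 and a cyclopropyl ring on C2. The cyclopropyl ring has C6 and C9 as neighbours of its carbon C2, and the methyl group has C7 and C2 as neighbours of C6. The step as drawn is `C[C@@H:6]1[C:7](=O)[CH:9]=[C:2]1C1CC1>>C/[CH:6]=[C:2](/C1CC1)[CH:9]=[C:7]=O`.

B: How are those four carbons joined on the left?

A: They form a four-membered ring. C6 is bonded to C7 and to C2, and C9 is bonded to C7 by a single bond and to C2 by a double bond.

B: And on the right?

A: On the right C7-C6 breaks, C2-C6 rises to a double bond, C7-C9 rises to a double bond and C9-C2 drops to a single bond. C7 stands with double bonds to C9 and to its oxygen, C6 keeps its methyl group and C2 keeps its cyclopropyl ring. As drawn, from left to right, this step is an electrocyclic ring opening of a cyclobutenone to a vinylketene.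

B: Then C7-C6 is the bond to watch. What kind of energies and bond orders do we read along the way?

A: What follows is electronic energy at B3LYP-D3(BJ)/def2-SVP in the gas phase, with each barrier counted from the minimum at the reactant end of the path, wherever nothing else is named. The bond orders are of Wiberg's kind, in the IAO basis and the charges are IAO charges.

B: At what point of the path has C7-C6 gone through the middle of its change?

A: C7-C6 has made half of its change by 46% of the stretch of the path in which the bonds change.

B: What length and bond order does C7-C6 have as the energy climbs, and how high is the energy there?

A: 50% into the stretch of the path in which the bonds change, the electronic energy at B3LYP-D3(BJ)/def2-SVP in the gas phase stands at 28.3 kcal/mol above the minimum at the reactant end of the path; C7-C6 is 2.09 Å long (bond order 0.44).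

B: Where does the transition state lie?

A: 52% of the stretch of the path in which the bonds change lies before the transition state.

B: How high does it stand?

A: The calculation gives a barrier of 28.4 kcal/mol above the minimum at the reactant end of the path, in electronic energy at B3LYP-D3(BJ)/def2-SVP in the gas phase. Beside it stands a barrier of 31.3 kcal/mol above the minimum at the reactant end of the path, in electronic energy at ωB97M-V/def2-TZVP//B3LYP-D3(BJ)/def2-SVP in the gas phase.

B: And where does C7-C6 stand in its change of bond order at that saddle point?

A: At the transition state the breaking bond stands at 57% of its change in bond order; under 40% counts as early and over 60% as late, so it is central; the per cent of the stretch measures something else, the place on the way. The path has a single stage.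

B: On the other side of the transition state, how much of C7-C6 is left?

A: 94% into the stretch of the path in which the bonds change, the electronic energy at B3LYP-D3(BJ)/def2-SVP in the gas phase stands at 16.1 kcal/mol above the minimum at the reactant end of the path; C7-C6 is 2.49 Å long (bond order 0.11). The path goes on beyond the point at 94% of that stretch: the energy there is still 15.7 kcal/mol above the minimum at the product end of the path. The step carries a reaction energy of 0.4 kcal/mol between the minima at the two ends of the path, in electronic energy at B3LYP-D3(BJ)/def2-SVP in the gas phase.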